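Let us put both molecules on the board and read them as drawn. The five-membered ring is `Cl[c:9]1o[cH:2][cH:8][cH:1]1`: its oxygen sits between C9 and C2, C9 carries the chlorine, C2 carries a hydrogen, and C1 and C8 make up the back of the ring. The partner is `N#C[C:6](C#N)=[CH2:3]`: C6 bears both cyano groups, and C3 is a plain methylene end. Two new carbon-carbon bonds must tie the ends C9 and C2 to C3 and C6, and the reacting atoms form a ring of six atoms at either transition state.

The fork lies in which end meets which. On the meta path the new bonds are C9-C3 and C2-C6, giving `N#C[C:6]1(C#N)[CH2:3][C@@:9]2(Cl)[CH:1]=[CH:8][C@@H:2]1O2`, where the methylene carbon sits next to the chlorine-bearing carbon. On the ortho path the new bonds are C9-C6 and C2-C3, giving `N#C[C:6]1(C#N)[CH2:3][C@@H:2]2[CH:8]=[CH:1][C@@:9]1(Cl)O2`, where the dicyano carbon is joined to the chlorine-bearing carbon. On both paths C1-C8 rises to a double bond, and C9-C1, C8-C2 and the link between C3 and C6 each become single as drawn.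

What would one say from the structures alone? The forecaster reasoned that the ring oxygen and the chlorine lone pairs should make C2 the nucleophilic end of the ring. It reasoned that positive charge would sit best on C9. The forecaster pictured C3 as the electrophilic end of the alkene, and it thought that C6 could carry negative charge between its two cyano groups. The forecaster argued that the ortho pairing would be the electronically matched one, while the meta pairing should be mismatched at both ends. The forecaster expected that the ortho path would have the lower barrier.

For the energies we fix one convention: the level is ωB97M-V/def2-TZVP//B3LYP-D3(BJ)/def2-SVP in the gas phase and the energies are given in electronic energy, unless something else is named; a barrier is counted from the separated molecules. On which barrier is which, the blind forecast that the ortho path would have the lower barrier holds: the barrier in electronic energy above the separated molecules at ωB97M-V/def2-TZVP//B3LYP-D3(BJ)/def2-SVP in the gas phase on the ortho path, 12.0 kcal/mol, is lower than that on the meta path, 13.2 kcal/mol. The size of the difference is the next thing to write down: the blind forecast of 2.5 kcal/mol for the gap by which the ortho path would lie below the other, both barriers taken in electronic energy above the separated molecules at ωB97M-V/def2-TZVP//B3LYP-D3(BJ)/def2-SVP in the gas phase, came out 1.3 kcal/mol too large, which counts as a hit.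

Now the verdict in the calculation's terms. The barrier in electronic energy above the separated molecules at ωB97M-V/def2-TZVP//B3LYP-D3(BJ)/def2-SVP in the gas phase of the meta path lies 1.2 kcal/mol above that of the ortho path, and the ortho path is favoured over the meta path, of the paths computed.

Next we ask what the two saddle points look like, and for that we need a yardstick: bond orders are Wiberg bond orders in the IAO basis, at B3LYP-D3(BJ)/def2-SVP. We take the meta one to begin with. There C9-C3 has covered 60% of the way to its product bond order at the meta transition state, while C2-C6 has covered 23% of the way to its product bond order. Put as a sequence, C9-C3 is further along than C2-C6 at the meta transition state, and the meta transition state is central.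

We turn to the ortho saddle point. In the optimised structure C2-C3 has covered 60% of the way to its product bond order at the ortho transition state, and C9-C6 has covered 15% of the way to its product bond order. Here at the ortho transition state, C2-C3 is further along than C9-C6, and the ortho transition state is early. On both paths, we note, the bond to the methylene carbon C3 is the one in question.

How evenly do the two bonds grow? Side by side, the synchronicity at the meta transition state, 0.55, is larger than that at the ortho transition state, 0.39. And how far is bond making overall? On that count the mean share of their change in bond order that the two forming bonds have made at the ortho transition state, 38%, and that at the meta transition state, 41%, are about the same.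

What about the product side? The computed result is that the reaction energy in electronic energy between the separate, relaxed molecules of the two sides at ωB97M-V/def2-TZVP//B3LYP-D3(BJ)/def2-SVP in the gas phase on the meta path, -15.5 kcal/mol, is lower than that on the ortho path, -14.2 kcal/mol.

One more line for the board, with the energies taken where the geometries were optimised: the barrier in electronic energy above the separated molecules at B3LYP-D3(BJ)/def2-SVP in the gas phase on the meta path, 8.7 kcal/mol, is higher than that on the ortho path, 6.1 kcal/mol.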